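`C=CC[N:7]=[N+:5]=[N-:2].FC(F)(F)C[C:8]#[CH:6]`

N7-C8 and N2-C6: those are the two new bonds you have to make here, and this is the reaction that asks for them: `C=CC[N:7]=[N+:5]=[N-:2].FC(F)(F)C[C:8]#[CH:6]>>C=CC[n:7]1[n:5][n:2][cH:6][c:8]1CC(F)(F)F`. As drawn, from left to right, this step is a 1,3-dipolar cycloaddition of an azide to an alkyne.

What do you have on the left? The azide `C=CC[N:7]=[N+:5]=[N-:2]` is a chain of three nitrogens, N7, N5 and N2, drawn with a positive charge on the middle atom N5 and a negative charge on the end atom N2; an allyl group stands on the other end, N7. The alkyne `[CH:6]#[C:8]CC(F)(F)F` has its triple bond between C6 and C8: C6 is the terminal carbon, with its one hydrogen, and C8 carries a methylene group that bears the trifluoromethyl group.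

And on the right? You have one molecule, `C=CC[n:7]1[n:5][n:2][cH:6][c:8]1CC(F)(F)F`, a triazole: a five-membered ring of N7, N5, N2, C6 and C8. Which end goes to which? N7, the nitrogen with the allyl group, joins C8, the carbon with the methylene group, in the N7-C8 bond. N2, which carries no substituent, joins C6 in the N2-C6 bond.

What is gone? The triple bond of the alkyne is gone: its two carbons are joined by a ring bond on the right. The formal charges are gone as well: the azide is drawn with two, the product with none.

The class is one in which two molecules become one; for both reaction energies the reactant side's energy is taken off the product side's: a difference between the separate, relaxed molecules of the two sides; energies, geometries and harmonic frequencies alike come from B3LYP-D3(BJ)/def2-SVP, gas phase; 298.15 K, every species an ideal gas at 1 atm. For this step the calculation gives a reaction energy of -77.6 kcal/mol in electronic energy and of -59.0 kcal/mol in free energy: its correction is +18.6 kcal/mol. +14.7 kcal/mol is the entropy term by itself: two freely moving molecules have become one, which trades translation and rotation for vibration; the rest of the correction, +3.9 kcal/mol, is zero-point energy and thermal enthalpy. Across all classes, over 22,021 computed steps in which two molecules become one (none larger than 28 non-hydrogen atoms), the median of the corrections is +18.1 kcal/mol and four in five fall between +16.1 kcal/mol and +19.7 kcal/mol; for a step whose class is not counted, that gives: electronic reaction energy plus 18.1 kcal/mol, margin 2.0 kcal/mol. That margin comes from the classes counted, most of them cycloadditions, and does not hold for every class: many steps that join two molecules add only about 15 kcal/mol. In this one class 427 steps are counted: median correction +18.3 kcal/mol, four fifths of them between +16.9 kcal/mol and +19.8 kcal/mol; the step told here stands inside that range. The reaction energy in free energy of a further step of this class is estimated by its electronic reaction energy plus 18.3 kcal/mol, the margin being 1.5 kcal/mol (how far that range reaches from its median); a margin here is on the correction alone, not on the reaction energy's own accuracy. This step by the coarser rule: -59.5 kcal/mol, against -59.0 kcal/mol from the calculation, a gap of 0.5 kcal/mol, inside that rule's margin of 2.0 kcal/mol. By the class's median, -77.6 kcal/mol plus 18.3 kcal/mol, the estimate for this step is -59.3 kcal/mol: a gap of 0.3 kcal/mol to the computed -59.0 kcal/mol, inside the class's margin of 1.5 kcal/mol; of the two the class's rule lands nearer.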